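`COC(=O)[CH:1]=[N+:3]=[N-:8].COC(C[C:2]#[CH:4])OC`

The ring in which the bonds change has five atoms at the saddle point, C1, N3, N8, C2 and C4, and the step as drawn is `COC(=O)[CH:1]=[N+:3]=[N-:8].COC(C[C:2]#[CH:4])OC>>COC(=O)[C@H:1]1[N:3]=[N:8][C:2](CC(OC)OC)=[CH:4]1`. As drawn, from left to right, this step is a 1,3-dipolar cycloaddition of a diazo compound to an alkyne.

On the left, C1 carries a hydrogen and the ester group, and it is joined to the nitrogen N3, which in turn is joined to N8. The other molecule ends in a triple bond between C2 and C4: C4 carries a hydrogen, and C2 carries the chain with the two methoxy groups. On the right, C1-C4 and N8-C2 are new bonds, and they close a five-membered ring. C1-N3 drops to a single bond, and C4-C2 is drawn double in the product. At the saddle point, the non-reacting carbonyl group on C1 is s-trans.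

The questions for a synthetic chemist are plain. How high is the climb to this saddle point? How much energy comes out on the way to the ring? How far do those two numbers differ from one level to the next?

The saddle point and the minima on both sides were optimised at B3LYP-D3(BJ)/def2-SVP in the gas phase, and every other level here is a single point on those structures. The setting, unless another is named: electronic energy, B3LYP-D3(BJ)/def2-SVP, the gas phase, with a barrier measured from the separated molecules.

The saddle point carries a barrier of 14.3 kcal/mol above the separated molecules, in electronic energy at B3LYP-D3(BJ)/def2-SVP in the gas phase. Swapping the basis set gives a barrier of 13.2 kcal/mol above the separated molecules, in electronic energy at B3LYP-D3(BJ)/6-31G(d)//B3LYP-D3(BJ)/def2-SVP in the gas phase. A second swap of basis set gives a barrier of 18.6 kcal/mol above the separated molecules, in electronic energy at B3LYP-D3(BJ)/def2-TZVP//B3LYP-D3(BJ)/def2-SVP in the gas phase. With a new functional on the same structures, the calculation has a barrier of 17.4 kcal/mol above the separated molecules, in electronic energy at PBE0-D3(BJ)/def2-TZVP//B3LYP-D3(BJ)/def2-SVP in the gas phase. Another functional then brings a barrier of 18.3 kcal/mol above the separated molecules, in electronic energy at ωB97X-D/def2-SVP//B3LYP-D3(BJ)/def2-SVP in the gas phase. The final single point keeps that functional and changes the basis set, with a barrier of 22.5 kcal/mol above the separated molecules, in electronic energy at ωB97X-D/def2-TZVP//B3LYP-D3(BJ)/def2-SVP in the gas phase.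

Now the energy between the two sides, level by level in the same order. The starting molecules and the ring are separated by a reaction energy that comes to -47.0 kcal/mol between the separate, relaxed molecules of the two sides, in electronic energy at B3LYP-D3(BJ)/def2-SVP in the gas phase. Next stands a reaction energy that comes to -50.4 kcal/mol between the separate, relaxed molecules of the two sides, in electronic energy at B3LYP-D3(BJ)/6-31G(d)//B3LYP-D3(BJ)/def2-SVP in the gas phase. Then comes a reaction energy that comes to -41.1 kcal/mol between the separate, relaxed molecules of the two sides, in electronic energy at B3LYP-D3(BJ)/def2-TZVP//B3LYP-D3(BJ)/def2-SVP in the gas phase. The new functional brings a reaction energy that comes to -51.1 kcal/mol between the separate, relaxed molecules of the two sides, in electronic energy at PBE0-D3(BJ)/def2-TZVP//B3LYP-D3(BJ)/def2-SVP in the gas phase. Another entry is a reaction energy that comes to -52.8 kcal/mol between the separate, relaxed molecules of the two sides, in electronic energy at ωB97X-D/def2-SVP//B3LYP-D3(BJ)/def2-SVP in the gas phase. The final entry is a reaction energy that comes to -47.2 kcal/mol between the separate, relaxed molecules of the two sides, in electronic energy at ωB97X-D/def2-TZVP//B3LYP-D3(BJ)/def2-SVP in the gas phase.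

Back to the climb, each barrier now set against the geometry's own level. On the first swap of basis set, with B3LYP-D3(BJ)/def2-SVP as the reference, B3LYP-D3(BJ)/6-31G(d)//B3LYP-D3(BJ)/def2-SVP gives a barrier, counted from the separated molecules, that is 1.1 kcal/mol lower, in electronic energy in the gas phase. On the second, with B3LYP-D3(BJ)/def2-SVP as the reference, B3LYP-D3(BJ)/def2-TZVP//B3LYP-D3(BJ)/def2-SVP gives a barrier, counted from the separated molecules, that is 4.3 kcal/mol higher, in electronic energy in the gas phase. Turning to the new functional, with B3LYP-D3(BJ)/def2-SVP as the reference, PBE0-D3(BJ)/def2-TZVP//B3LYP-D3(BJ)/def2-SVP gives a barrier, counted from the separated molecules, that is 3.1 kcal/mol higher, in electronic energy in the gas phase. For the next single point, with B3LYP-D3(BJ)/def2-SVP as the reference, ωB97X-D/def2-SVP//B3LYP-D3(BJ)/def2-SVP gives a barrier, counted from the separated molecules, that is 4.0 kcal/mol higher, in electronic energy in the gas phase. And for the final one, with B3LYP-D3(BJ)/def2-SVP as the reference, ωB97X-D/def2-TZVP//B3LYP-D3(BJ)/def2-SVP gives a barrier, counted from the separated molecules, that is 8.2 kcal/mol higher, in electronic energy in the gas phase.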